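`CC[C:7]1=[CH:4][N:9](C)[C:2](=[O:5])[C:8]1=O`

Start with the drawing. The ring has five atoms. N9 carries a methyl group, C4 next to it carries a single hydrogen, and C7 carries an ethyl group and is double-bonded to C4. C8 and C2 are two carbonyl carbons side by side, and C2 is bonded to O5, N9 and C8.

The step as drawn is `CC[C:7]1=[CH:4][N:9](C)[C:2](=[O:5])[C:8]1=O>>CC[C:7](/[CH:4]=[N:9]/C)=[C:8]=O.[C-:2]#[O+:5]`. As drawn, from left to right, this step is a loss of carbon monoxide from a pyrrole-2,3-dione to an imidoylketene. N9-C2 breaks and C2-C8 breaks, so C2 leaves with O5 as carbon monoxide. In the open chain that remains, N9-C4 rises to a double bond, C7-C4 drops to a single bond and C8-C7 rises to a double bond, while in the carbon monoxide C2-O5 rises to a triple bond.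

The forecaster reasoned that a link between two carbonyl carbons like C2-C8 would be weak. N9-C2 should be the strong partner, as an amide bond braced by the nitrogen lone pair. The forecaster expected C2-C8 to stretch first, with N9-C2 completing its cleavage afterward. That sequence would give a path with two recognizable stages. The forecaster reasoned that the fragments needed heavy reorganizing and that a strong amide bond was being given up, so the transition state should lie late, toward the product side. The forecaster judged that trading a stable amide for a reactive ketene would pay back in energy only toward the end of the path. The barrier should be set by that cost.

Now to the numbers. From here on, what follows is electronic energy at B3LYP-D3(BJ)/def2-SVP in the gas phase, with each barrier counted from the minimum at the reactant end of the path, wherever nothing else is named. The bond orders are of Wiberg's kind, in the IAO basis.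

Where does the transition state lie? In the calculation, the transition state lies at 56% of the stretch of the path in which the bonds change. The atom to watch there is C2, with its bonds to N9 and C8. 56% into the stretch of the path in which the bonds change, the electronic energy at B3LYP-D3(BJ)/def2-SVP in the gas phase stands at 46.1 kcal/mol above the minimum at the reactant end of the path; N9-C2 is 2.12 Å long (bond order 0.30), C2-C8 is 2.21 Å long (0.28).

How high is the climb to that point? The calculation gives a barrier of 44.8 kcal/mol in electronic energy above the minimum at the reactant end of the path at ωB97M-V/def2-TZVP//B3LYP-D3(BJ)/def2-SVP in the gas phase. Next to it stands a barrier of 46.1 kcal/mol in electronic energy above the minimum at the reactant end of the path at B3LYP-D3(BJ)/def2-SVP in the gas phase. The blind forecast of 40.0 kcal/mol for the barrier in electronic energy above the minimum at the reactant end of the path at B3LYP-D3(BJ)/def2-SVP in the gas phase came out 6.1 kcal/mol too low.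

Now the place of that saddle point, judged by its bonds. The blind forecast that the transition state would be late holds: early or late is judged here by the bond orders: on average the two breaking bonds have come 72% of their way at the transition state (early under 40%, late over 60%), which makes it late; the place on the way, in per cent of the stretch, is a second measure.

Do N9-C2 and C2-C8 change one after the other? N9-C2 reaches half of its change at 36% of the stretch of the path in which the bonds change, and C2-C8 reaches half of its change at 44% of that stretch. The blind forecast that C2-C8 would change before N9-C2 along the path is one that these numbers lean against: they put N9-C2 ahead, though not by enough on every measure for a firm call.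

As for the overall shape of the path, the forecast that the path would run in two stages does not hold: the path runs in one stage.

Look again at C2, with its bonds to N9 and C8. 100% into the stretch of the path in which the bonds change, the electronic energy at B3LYP-D3(BJ)/def2-SVP in the gas phase stands at 41.9 kcal/mol above the minimum at the reactant end of the path; N9-C2 is 2.55 Å long (bond order 0.10), C2-C8 is 2.76 Å long (0.04). The path goes on beyond the point at 100% of that stretch: the energy there is still 4.7 kcal/mol above the minimum at the product end of the path. The step has a 37.2 kcal/mol reaction energy in electronic energy between the minima at the two ends of the path at B3LYP-D3(BJ)/def2-SVP in the gas phase. B3LYP-D3(BJ)/def2-SVP puts this step's reaction energy too high: on the same geometries ωB97M-V/def2-TZVP gives +28.9 kcal/mol.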